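Two new bonds have to be made in `O=[C:1]=[CH:5]Br.Fc1ccc([CH:8]=[O:3])cc1>>O=[C:1]1[C@@H:5](Br)[C@@H:8](c2ccc(F)cc2)[O:3]1`: C5-C8 and C1-O3. Nothing has to be cut completely, yet two double bonds each have to give up one bond: C5-C1 drops to a single bond, and C8-O3 drops to a single bond. The left partner is a bromoketene. Its C1 is double-bonded to the unlabelled oxygen and also double-bonded to C5, and C5 carries one hydrogen and the bromine. The right partner is a benzaldehyde with fluorine in the para position of the ring. Its C8 carries one hydrogen and that ring, and it is double-bonded to O3. Neither partner bears a formal charge, and the product bears none either. Each new bond joins one atom of the ketene to one atom of the aldehyde. C5 is joined to C8 and C1 is joined to O3, so a ring closes through C1, C5, C8 and O3. The drawn product therefore has a ring of four atoms, three carbons and one oxygen, and it is a lactone. The new C1-O3 bond is the ester link of that ring. The valences balance at every labelled atom. C1 ends with one double bond, to the unlabelled oxygen, and single bonds to C5 and O3. C5 ends with single bonds to C1 and C8 and keeps its hydrogen and bromine. C8 ends with single bonds to O3 and C5 and keeps its hydrogen and ring. O3 ends with single bonds to C8 and C1. The carbon-bromine bond, the carbon-fluorine bond and the fluorinated ring take no part in the bond changes. C5 and C8 are stereocentres in the product as drawn. All four changes belong to the same step, with one saddle point between the two partners and the lactone.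

Energies are electronic, at B3LYP-D3(BJ)/def2-SVP; the barrier is counted from the complex of the two partners; each number in a solvent rests on single points at the gas-phase geometries and is set against the gas phase; 0.5 kcal/mol or less counts as about the same. For this step the calculation gives a barrier of 21.0 kcal/mol in the gas phase. With the conductor-like model, acetonitrile lowers the barrier by 2.9 kcal/mol; toluene lowers it by 1.5 kcal/mol. With SMD, acetonitrile lowers the barrier by 3.7 kcal/mol; toluene lowers it by 1.8 kcal/mol. The two continuum models part most for acetonitrile: SMD gives a barrier 0.8 kcal/mol lower than the conductor-like model. Charges are IAO charges. The labelled atoms are C1, the ketene carbon bearing the unlabelled oxygen, C5, the ketene carbon bearing bromine, C8, the aldehyde carbon, and O3, the aldehyde oxygen; at them C5-C8 and C1-O3 form, while C5-C1 and C8-O3 each drop to a single bond. The labelled atoms bear 0.13 e less charge, whatever its sign, at the transition state than at the reactant end of the path. Take 100 steps computed alike whose labelled atoms bear over 0.10 e less charge, signs aside, at the transition state: acetonitrile in the conductor-like model lowers the barrier in 31 of them, leaves it about the same in 35 and raises it in 34; this step is among the 31 with the lower barrier; in SMD acetonitrile lowers this step's barrier.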